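`N[C:3](N)=[N:2][CH:9]=O`

Four atoms, C3, N2, C9 and H9, make up the ring in which the bonds change at the saddle point of `N[C:3](N)=[N:2][CH:9]=O>>N[CH:3](N)[N:2]=[C:9]=O`. The bonds that change in this step: a carbon-hydrogen bond forms, a carbon-hydrogen bond breaks, a carbon-nitrogen single bond becomes a double bond and a carbon-nitrogen double bond becomes a single bond; the members of its class, steps that start from one molecule, drawn from two public data sets and recomputed here, share this pattern. For the class it counts which bonds change and which of them share an atom, nothing else in the molecule; no member has more than 8 non-hydrogen atoms. The starting molecule is a neutral guanidine with a formyl group on its imine nitrogen. It has six non-hydrogen atoms: three nitrogens, two carbons and one oxygen. C3 is the central carbon of the guanidine: it bears two amino groups, each with two hydrogens, and a double bond to N2. N2 carries no hydrogen, and its two neighbours are C3 and C9. C9 is the formyl carbon: it bears a doubly bonded oxygen and H9, the one hydrogen of the molecule that sits on a carbon. H9 is the atom that changes partners, and its new partner lies two bonds away along the chain C9, N2, C3. The C9-H9 bond breaks and the C3-H9 bond forms. C9-N2 rises to a double bond and C3-N2 drops to a single bond. The product is an isocyanate: C9 now has no hydrogen and bears two double bonds, one to N2 and one to oxygen. C3 is now a saturated carbon with four single bonds, to the former H9, to N2 and to the two amino groups. The two barriers are taken from the minimum at the reactant end of the path; one level serves throughout, B3LYP-D3(BJ)/def2-SVP, for geometries and harmonic frequencies too; free energies are for an ideal gas at 1 atm, 298.15 K; in this class one molecule passes through the saddle point. Three terms lead from the electronic barrier to the free energy of activation: zero-point energy, thermal enthalpy, and minus the temperature times the entropy, each as a change. For this step the calculation gives 54.8 kcal/mol in electronic energy and 52.3 kcal/mol in free energy: its correction is -2.5 kcal/mol. The class is counted over 46 steps: their median correction is -3.7 kcal/mol, and four in five of them fall between -4.7 kcal/mol and -2.5 kcal/mol; the step told here lies at the upper end of that range. With 3.7 kcal/mol taken off, the electronic barrier met the barrier in free energy within 1.2 kcal/mol in at least four of five counted steps; the same serves for a further step of the class. The rule's answer for this step is 51.1 kcal/mol, the calculated barrier 52.3 kcal/mol; they part by 1.2 kcal/mol: inside the margin.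

How often such an estimate holds was counted on some computed cases of the class; for further cases it may hold less often.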